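`CCOC(=O)/[CH:6]=[CH:1]\[CH2:4][O:2][C:9]#[N:8]`

You have to make N8-C6 and break O2-C4, and this is the reaction that does it: `CCOC(=O)/[CH:6]=[CH:1]\[CH2:4][O:2][C:9]#[N:8]>>CCOC(=O)[C@H:6]([CH:1]=[CH2:4])[N:8]=[C:9]=[O:2]`. The step drawn here, read from left to right, is a [3,3]-sigmatropic rearrangement of an allylic cyanate or thiocyanate to an isocyanate or isothiocyanate. What do you have on the left? An ethyl ester whose carbonyl carbon is attached to C6, and C6 is joined to C1 by a double bond. C1 carries the methylene carbon C4, C4 holds O2, and O2 holds the cyano group, with C9 triple-bonded to N8. The ester carbon and C4 stand cis across the C1-C6 double bond. And on the right? C6 is a stereocentre as drawn, bearing one hydrogen, the ester group, N8 and C1. C1 and C4 make up a vinyl group with a methylene end. What happens to the other bonds? C1-C6 drops to a single bond, and C4-C1 rises to a double bond. C9-O2 rises to a double bond as well. N8-C9 is triple on the left and double on the right, and you can read N8, C9 and O2 as the isocyanate group on C6. A barrier is counted from the reactant at its lowest located minimum; no structure was relaxed in a solvent model: each such model acts on the gas-phase geometries as they are; one level serves throughout, B3LYP-D3(BJ)/def2-SVP, and the energies are electronic. This step has a barrier of 15.7 kcal/mol in a conductor-like polarizable continuum model of acetonitrile and one of 15.4 kcal/mol in the SMD (solvation model based on density) continuum model of acetonitrile: a change of -0.3 kcal/mol. Taking the 384 counted steps of the class together, a median shift of -0.7 kcal/mol is found, and a span of -1.3 kcal/mol to -0.3 kcal/mol for eight of ten; this step is one of the counted; it lies at the upper edge of that span. Where a further step of this class comes in, take 0.7 kcal/mol off its barrier in the conductor-like model of acetonitrile to estimate the one in the SMD model of acetonitrile, plus or minus 0.6 kcal/mol (so far does the span reach from its median); what the margin covers is the shift's spread among the counted steps, not a model's error; with 0.6 kcal/mol of margin on 0.7 kcal/mol, eight cases of ten share the sign of the shift, while its size runs from -1.3 kcal/mol to -0.3 kcal/mol. For the step at hand, 15.7 kcal/mol less 0.7 kcal/mol gives 15.0 kcal/mol, and the calculation in the SMD model of acetonitrile has 15.4 kcal/mol; the two lie 0.4 kcal/mol apart, inside the margin; without the 0.7 kcal/mol of the rule the gap is 0.3 kcal/mol, the smaller of the two: here the 0.7 kcal/mol takes the estimate further off.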